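Take the drawing first and look at what sits on the reacting atoms: `C[CH:8]=[N+:3]=[N-:7].CN(C)C(=O)C[C:4]#[CH:2]>>CN(C)C(=O)C[C:4]1=[CH:2][C@@H:8](C)[N:3]=[N:7]1`. C8 carries a methyl group and one hydrogen, and it is bonded to N3, which is bonded to the end nitrogen N7. In the alkyne, C2 is the terminal carbon with its hydrogen. C4 carries a methylene, and that methylene leads to the dimethylamide group. Which bonds must change? The C8-C2 bond forms, the N7-C4 bond forms, and a five-membered ring closes. In the same step C8-N3 drops to a single bond. C2-C4, drawn triple on the left, is drawn double on the right. The step drawn here, read from left to right, is a 1,3-dipolar cycloaddition of a diazo compound to an alkyne.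

How high would you expect the climb to be from the structures alone? The forecaster reasoned that the methylene would insulate the amide group from the alkyne. It thought that C4 would act as an unactivated alkyl-substituted alkyne carbon. The forecaster expected the substituents to matter little for the barrier. The methyl on C8 should raise the dipole's occupied orbital slightly and help a little. It also expected a small cost at the forming C8-C2 bond. And the energy of the whole step? The forecaster argued that two new sigma bonds would replace two pi bonds. It judged that the step should run strongly downhill.

To put numbers on the question, unless the sentence names something else, read every energy as electronic energy at ωB97M-V/def2-TZVP on geometries from B3LYP-D3(BJ)/def2-SVP in the gas phase and every barrier as measured from the separated molecules. The calculation gives a barrier of 13.9 kcal/mol in electronic energy above the separated molecules at ωB97M-V/def2-TZVP//B3LYP-D3(BJ)/def2-SVP in the gas phase. On the height of the saddle point, the blind forecast of 14.0 kcal/mol for the barrier in electronic energy above the separated molecules at ωB97M-V/def2-TZVP//B3LYP-D3(BJ)/def2-SVP in the gas phase lies 0.1 kcal/mol over the calculated value and counts as a hit.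

What happens if you keep the structures and change the method? Level after level on the same structures (the saddle point and the minima on both sides, from B3LYP-D3(BJ)/def2-SVP), the barrier in electronic energy above the separated molecules in the gas phase reads 10.8 kcal/mol at B3LYP-D3(BJ)/def2-SVP, 14.9 kcal/mol at B3LYP/6-31G(d), 14.3 kcal/mol at ωB97X-D/6-311+G(d,p) and 13.9 kcal/mol at ωB97M-V/def2-TZVP. Take the shifts one at a time. From B3LYP-D3(BJ)/def2-SVP to B3LYP/6-31G(d)//B3LYP-D3(BJ)/def2-SVP the barrier, counted from the separated molecules, rises by 4.1 kcal/mol; both barriers are in electronic energy in the gas phase. From B3LYP-D3(BJ)/def2-SVP to ωB97X-D/6-311+G(d,p)//B3LYP-D3(BJ)/def2-SVP the barrier, counted from the separated molecules, rises by 3.5 kcal/mol; both barriers are in electronic energy in the gas phase.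

Where does the step lead? The path ends with a reaction energy that comes to -56.7 kcal/mol in electronic energy between the minima at the two ends of the path at ωB97M-V/def2-TZVP//B3LYP-D3(BJ)/def2-SVP in the gas phase. The same path shows a reaction energy that comes to -53.1 kcal/mol in electronic energy between the minima at the two ends of the path at B3LYP-D3(BJ)/def2-SVP in the gas phase. You also get a reaction energy that comes to -60.4 kcal/mol in electronic energy between the separate, relaxed molecules of the two sides at ωB97M-V/def2-TZVP//B3LYP-D3(BJ)/def2-SVP in the gas phase. The blind forecast of -47.0 kcal/mol for the reaction energy in electronic energy between the separate, relaxed molecules of the two sides at ωB97M-V/def2-TZVP//B3LYP-D3(BJ)/def2-SVP in the gas phase lies 13.4 kcal/mol over the calculated value.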